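Through what kind of transition state does the step `Fc1cc(F)cc([C:7]#[N+:8][CH2-:1])c1.CN(C)[C:6]#[N:3]>>CN(C)[C:6]1=[N:3][CH2:1][N:8]=[C:7]1c1cc(F)cc(F)c1` pass, and how high is its barrier?

C7 bears a phenyl ring with two fluorine atoms and is triply bonded to N8, which carries the formal positive charge. N8 is also joined to C1, a methylene end with the formal negative charge. On the other molecule, C6 bears the dimethylamino group and is triply bonded to N3, a terminal nitrogen with no further group on it. Partner A is `[CH2-:1][N+:8]#[C:7]c1cc(F)cc(F)c1`, which bears C1, C7 and N8, and partner B is `CN(C)[C:6]#[N:3]`, which bears N3 and C6. The step drawn here, read from left to right, is a 1,3-dipolar cycloaddition of a nitrile ylide to a cyano group.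

Two bonds form: C7-C6 and C1-N3. The product `CN(C)[C:6]1=[N:3][CH2:1][N:8]=[C:7]1c1cc(F)cc(F)c1` contains a five-membered ring. C6-N3 and C7-N8 each drop to a double bond, while C1-N8 is drawn as a single bond on both sides. The open questions are these: how long are the new bonds at the saddle point, how far has each come, which partner gives electrons, and what does the step cost?

The optimised saddle point has C7-C6 at 2.20 Å and C1-N3 at 2.49 Å at the transition state. For comparison, the path ends with C7-C6 measuring 1.51 Å at the product end of the path and C1-N3 measuring 1.44 Å. How far has each bond come in electronic terms? Here bond orders are Wiberg bond orders in the IAO basis and charges are IAO charges, at B3LYP-D3(BJ)/def2-SVP. C7-C6 has made 29% of its change in bond order at the transition state, and C1-N3 has made 18% of its change in bond order. The two forming bonds have made 23% of their change in bond order on average, and this is an early transition state. What of two of the bonds between the reacting atoms that are already present in the reactants? The saddle point has a bond order of 2.49 for C6-N3 at the transition state and a bond order of 1.57 for C1-N8.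

How many stages does the path have? The path runs in one stage. The saddle point has a single imaginary frequency of 303i cm-1. In that motion, C7-C6 makes up 47% of the stretching of the two forming bonds in the imaginary mode, and C1-N3 makes up 53% of the stretching of the two forming bonds in the imaginary mode.

Which partner gives electrons? Among the frontier orbitals, the gap from the HOMO of partner B to the LUMO of partner A at B3LYP-D3(BJ)/def2-SVP, 4.7 eV, is smaller than the gap from the HOMO of partner A to the LUMO of partner B at B3LYP-D3(BJ)/def2-SVP, 6.8 eV. In the charge transfer, partner A has given up 0.18 e of charge at the transition state, and partner B has taken up 0.18 e of charge at the transition state.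

How high is the climb, and where does it end? For the energies, the level is PBE0-D3(BJ)/def2-TZVP//B3LYP-D3(BJ)/def2-SVP in the gas phase, the energies are given in free energy (low modes after Grimme, 1 M) and a barrier is counted from the separated molecules, unless something else is named. The calculation gives a barrier of 19.5 kcal/mol at PBE0-D3(BJ)/def2-TZVP//B3LYP-D3(BJ)/def2-SVP in the gas phase, in free energy (low modes after Grimme, 1 M), above the separated molecules. The step closes with a -55.4 kcal/mol reaction energy at PBE0-D3(BJ)/def2-TZVP//B3LYP-D3(BJ)/def2-SVP in the gas phase, in free energy (low modes after Grimme, 1 M), between the separate, relaxed molecules of the two sides.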